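Notes to self, one step to keep straight: `O=[C:1]1[CH:3]=[C:5](c2ccccn2)[CH2:9]1>>O=[C:1]=[CH:3][C:5](c1ccccn1)=[CH2:9]`.

C1-C9 breaks, and no new bond joins atoms that were apart. The rest is a reshuffle of the drawn double bonds. C1-C3 rises to a double bond. C5-C9 rises to a double bond. C3-C5 drops to a single bond. On the left, the ring in `O=[C:1]1[CH:3]=[C:5](c2ccccn2)[CH2:9]1` has four carbons, one of them a carbonyl carbon. C1 carries the oxygen, C5 carries the pyridyl ring, and C9 is the methylene carbon. On the right, `[CH2:9]=[C:5]([CH:3]=[C:1]=O)c1ccccn1` is an open chain, and the pyridyl ring is still attached to C5. C9 is now a methylene end.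

As drawn, from left to right, this step is an electrocyclic ring opening of a cyclobutenone to a vinylketene.

Questions for this step. How high is the climb from the ring to the open chain? From which point is that climb counted? How far does the number move when the same structures get their energies at other levels?

Convention for these notes: barriers are counted from the reactant at its lowest located minimum; unless something else is named they are given in electronic energy, in the gas phase, at ωB97M-V/def2-TZVP//B3LYP-D3(BJ)/def2-SVP. Counted that way, the ring opening costs a barrier of 28.7 kcal/mol at ωB97M-V/def2-TZVP//B3LYP-D3(BJ)/def2-SVP in the gas phase, in electronic energy, above the reactant at its lowest located minimum.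

Now the starting point. Keep a second one in mind, the minimum that the path itself starts from. From that minimum the calculation has a barrier of 28.6 kcal/mol at ωB97M-V/def2-TZVP//B3LYP-D3(BJ)/def2-SVP in the gas phase, in electronic energy, above the minimum at the reactant end of the path.

Next comes the level of theory. The structures stay put here, and only the energy method and basis change on them. Keeping the structures of the saddle point and of the minima on both sides as B3LYP-D3(BJ)/def2-SVP gave them, the barrier in electronic energy above the reactant at its lowest located minimum in the gas phase is 26.0 kcal/mol at B3LYP-D3(BJ)/def2-SVP, 26.7 kcal/mol at B3LYP-D3(BJ)/6-31G(d), 29.8 kcal/mol at M06-2X/6-31G(d), 30.0 kcal/mol at ωB97X-D/6-311+G(d,p) and 28.7 kcal/mol at ωB97M-V/def2-TZVP.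

Each of these can also be set against the level that produced the geometries, one shift at a time. In the first comparison, from B3LYP-D3(BJ)/def2-SVP to B3LYP-D3(BJ)/6-31G(d)//B3LYP-D3(BJ)/def2-SVP the barrier, counted from the reactant at its lowest located minimum, moves by 0.7 kcal/mol, which counts as about the same; both barriers are in electronic energy in the gas phase. In the second comparison, from B3LYP-D3(BJ)/def2-SVP to M06-2X/6-31G(d)//B3LYP-D3(BJ)/def2-SVP the barrier, counted from the reactant at its lowest located minimum, rises by 3.8 kcal/mol; both barriers are in electronic energy in the gas phase. In the third comparison, from B3LYP-D3(BJ)/def2-SVP to ωB97X-D/6-311+G(d,p)//B3LYP-D3(BJ)/def2-SVP the barrier, counted from the reactant at its lowest located minimum, rises by 4.0 kcal/mol; both barriers are in electronic energy in the gas phase.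

Last item: where the step leads, which is the open chain with its ketene end at C1.

The step has a 0.0 kcal/mol reaction energy at B3LYP-D3(BJ)/def2-SVP in the gas phase, in electronic energy, between the minima at the two ends of the path.

The path closes with a 1.4 kcal/mol reaction energy at ωB97M-V/def2-TZVP//B3LYP-D3(BJ)/def2-SVP in the gas phase, in electronic energy, between the minima at the two ends of the path.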